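The forecaster thought first of the nitro group on seeing `C=CC[N:1]=[N+:2]=[N-:6].C/[CH:4]=[CH:9]\[N+](=O)[O-]>>C=CC[N:1]1[N:2]=[N:6][C@@H:9]([N+](=O)[O-])[C@H:4]1C`. As drawn, from left to right, this step is a 1,3-dipolar cycloaddition of an azide to an alkene. Partner A is `C=CC[N:1]=[N+:2]=[N-:6]`, which bears N1, N2 and N6, and partner B is `C/[CH:4]=[CH:9]\[N+](=O)[O-]`, which bears C4 and C9.

The drawing fixes what must change. C4 bears the methyl group and C9 the nitro group. N1-C4 and N6-C9 are the new bonds, and C4-C9 and N1-N2 each drop to a single bond. The product carries a five-membered ring with three nitrogens in a row, and the allyl double bond stays as drawn.

What can be reasoned from that drawing alone? The forecaster reasoned that the nitro group leaves the double bond of partner B poor in electrons. It reasoned that the main orbital interaction should run from the filled orbital of partner A into the empty orbital of partner B. The empty orbital should sit mostly on C4, and C4 should then be the electrophilic site. The forecaster mistakenly held that partner A should give mostly through its terminal nitrogen N6, though the nucleophilic end of an azide is the substituted nitrogen, here N1. On that premise the forecaster judged the drawn pairing a mismatch, with the electrophilic C4 going to the internal N1, when it is in fact the matched one.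

What would that do to the height of the pass? The forecaster concluded that the step should pay for this supposed mismatch, with a barrier above that of a well-matched addition of an azide to a nitroalkene. It reasoned that the activated alkene should still temper that barrier.

And the distances? The forecaster argued that the bond to the electrophilic carbon should be the stronger one at the transition state. N1-C4 was expected to be the shorter, and N6-C9 was expected to trail it.

How far along should the saddle point stand? The forecaster pictured both new bonds still short of their final lengths. The bend of the azide and the pyramidalization of the alkene should be partial, and the transition state should sit roughly midway, central in its look.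

Now the calculation has to answer, and the frontier orbitals are the place to begin. Where do they lie? Partner A offers the HOMO of partner A at -7.1 eV at B3LYP-D3(BJ)/def2-SVP and the LUMO of partner A at -0.8 eV at B3LYP-D3(BJ)/def2-SVP. Partner B has the HOMO of partner B at -7.9 eV at B3LYP-D3(BJ)/def2-SVP and the LUMO of partner B at -2.5 eV at B3LYP-D3(BJ)/def2-SVP. The gap from the HOMO of partner B to the LUMO of partner A at B3LYP-D3(BJ)/def2-SVP, 7.2 eV, is larger than the gap from the HOMO of partner A to the LUMO of partner B at B3LYP-D3(BJ)/def2-SVP, 4.7 eV.

What separates the two ends of the path? The setting, unless another is named: electronic energy, ωB97M-V/def2-TZVP//B3LYP-D3(BJ)/def2-SVP, the gas phase, with a barrier measured from the separated molecules. Between those ends lies a reaction energy that comes to -30.7 kcal/mol in electronic energy between the separate, relaxed molecules of the two sides at ωB97M-V/def2-TZVP//B3LYP-D3(BJ)/def2-SVP in the gas phase.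

How high is the pass between them? The barrier in electronic energy above the separated molecules in the gas phase, always with the saddle point and the minima on both sides as optimised at B3LYP-D3(BJ)/def2-SVP, comes to 9.5 kcal/mol at B3LYP-D3(BJ)/def2-SVP, 12.9 kcal/mol at M06-2X/6-31G(d), 15.3 kcal/mol at ωB97X-D/6-311+G(d,p), 18.5 kcal/mol at ωB97X-D/def2-TZVP and 16.3 kcal/mol at ωB97M-V/def2-TZVP. The blind forecast of 21.0 kcal/mol for the barrier in electronic energy above the separated molecules at ωB97M-V/def2-TZVP//B3LYP-D3(BJ)/def2-SVP in the gas phase lies 4.7 kcal/mol over the calculated value.

Next, the distances. The optimised saddle point has N1-C4 measuring 2.05 Å at the transition state. The forecast of 2.20 Å for N1-C4 is 0.15 Å longer than the calculated value and counts as a hit. Its other new bond appears as N6-C9 measuring 2.20 Å. The forecast of 2.32 Å for N6-C9 is 0.12 Å longer than the calculated value and counts as a hit.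

What do these distances have to be set against? The finished ring has N1-C4 measuring 1.47 Å at the product end of the path and N6-C9 measuring 1.46 Å.

How far has each bond come in terms of electrons shared? Bond orders are Wiberg bond orders in the IAO basis and charges are IAO charges, at B3LYP-D3(BJ)/def2-SVP. The saddle point carries N1-C4 with a bond order of 0.38 at the transition state and N6-C9 with a bond order of 0.32. The two bonds already present in the reactants come with C4-C9 with a bond order of 1.44 and N2-N6 with a bond order of 2.12. Along the path the bonds change in one stage. N1-C4 has made 40% of its change in bond order at the transition state, and N6-C9 has made 31% of its change in bond order. The two forming bonds have made 36% of their change in bond order on average. The blind forecast that the transition state would be central does not hold: the saddle point is early.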